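`Cc1c(S(=O)(=O)N2C=CNC([C@H]2[CH2:8][C:7](=O)[N:2]2[CH2:5][C@@H:1]([N:3]3CCCC3)[CH2:4][CH2:9][CH2:6]2)=O)cc(C)c(Cl)c1`

Start at the aryl end, a benzene ring with a chlorine and methyl groups. A sulfonyl group links that ring to a nitrogen of the lactam ring, and the carbon beside the lactam carbonyl holds the methylene C8. C8 leads to the amide carbonyl carbon C7, and C7 is bonded to N2, the nitrogen of the piperidine. From N2 the ring runs through C5, C1, C4, C9 and C6, then back to N2, and C1 carries a pyrrolidine through N3. The moving part is that ring, C6-C9-C4-C1-C5-N2. What happens here is a piperidine ring leaving its chair. The chair is the one in which N3 on C1 is axial. The path starts from this chair, which need not be the lower one. The two minima are a chair and a twist-boat. The neural network potential OrbMol v2 yielded the geometries and energies.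

The forecaster began at N2, which carried the acyl group and shared its lone pair with the carbonyl at C7, and took that nitrogen to be nearly flat. This, the forecaster reasoned, spared the ring some of the torsional cost of passing through eclipsing on its way out of the chair, which pointed to a lower barrier than in plain cyclohexane and a twist-boat a little nearer the chair. The forecaster then turned to N3 on C1, whose gauche contact with the axial hydrogen on C9 across the ring seemed milder than in a carbocycle. A twist-boat could ease that contact by splaying the pyrrolidine toward a pseudo-equatorial position, which argued for pulling both the barrier and the end point down a little further. Working the other way, the forecaster allowed that N3 might sit near C7 in the gas phase and gain a small attraction, steadying the start. The sulfonyl-bearing side chain beyond C7 was judged to follow along, adding dispersion contacts that varied little. Balancing these effects, the forecaster committed to a figure for the barrier and another for the twist-boat above the start.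

Now the calculation. Barriers count from the starting form, as gas-phase electronic energy. The path runs over a barrier of 6.3 kcal/mol. The path was followed from a single starting conformer. The end lies 3.2 kcal/mol above the start. That leaves 3.1 kcal/mol for the reverse step. On to the geometry. At the top of the barrier the angle sum at N2 comes to 360°; it is about 360° in the chair and about 360° in the twist-boat. The tilt about C7-N2, counted from flat, is about 5° at the top of the barrier. The potential mimics ωB97M-V in def2-TZVPD. Now the scorecard. On the barrier the forecaster offered 9.0 kcal/mol, which is 2.7 kcal/mol too high. The guess of 4.0 kcal/mol for the end minus the start proved 0.8 kcal/mol too high. The opposite chair lies beyond this step and was not computed.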